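`C=[C:7]([O:4]C)/[CH:6]=[CH:2]\C#N`

The ring of four atoms at the saddle point of this step, O4, C7, C6 and C2, belongs to the reaction `C=[C:7]([O:4]C)/[CH:6]=[CH:2]\C#N>>C=[C:7]=[CH:6][CH:2](C#N)[O:4]C`. Read from the drawing, the methoxy oxygen O4 starts on C7, which also carries a methylene end, and C7 is joined through C6 to C2, the carbon that bears the cyano group. On the product side, the same oxygen sits on C2, and the methylene carbon, C7 and C6 stand in a row joined by two double bonds. The methoxy group has therefore moved from one end of the three-carbon chain to the other. C2-O4 forms and C7-O4 breaks. C6-C2 drops to a single bond, and C7-C6 rises to a double bond.

The saddle point and the minima on both sides were optimised at B3LYP-D3(BJ)/def2-SVP, and each other level named below is a single point on those geometries. How high is the barrier for this shift of oxygen, and how far does the number differ from level to level? The level is B3LYP-D3(BJ)/def2-SVP in the gas phase and the energies are given in electronic energy, unless something else is named; a barrier is counted from the minimum at the reactant end of the path.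

For the saddle point as optimised, the calculation gives a barrier of 83.9 kcal/mol in electronic energy above the minimum at the reactant end of the path at B3LYP-D3(BJ)/def2-SVP in the gas phase. A single point on the same structures gives a barrier of 91.3 kcal/mol in electronic energy above the minimum at the reactant end of the path at M06-2X/def2-TZVP//B3LYP-D3(BJ)/def2-SVP in the gas phase. A second single point gives a barrier of 86.1 kcal/mol in electronic energy above the minimum at the reactant end of the path at ωB97M-V/def2-TZVP//B3LYP-D3(BJ)/def2-SVP in the gas phase.

Now the two ends of the path, taken in the same order of levels. The optimised minima give a reaction energy of 27.8 kcal/mol in electronic energy between the minima at the two ends of the path at B3LYP-D3(BJ)/def2-SVP in the gas phase. The first single point gives a reaction energy of 23.8 kcal/mol in electronic energy between the minima at the two ends of the path at M06-2X/def2-TZVP//B3LYP-D3(BJ)/def2-SVP in the gas phase. The second gives a reaction energy of 23.4 kcal/mol in electronic energy between the minima at the two ends of the path at ωB97M-V/def2-TZVP//B3LYP-D3(BJ)/def2-SVP in the gas phase.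

What remains is the distance of each barrier from the one at the level of the geometry. For the first of the two single points, going from B3LYP-D3(BJ)/def2-SVP to M06-2X/def2-TZVP//B3LYP-D3(BJ)/def2-SVP, in electronic energy in the gas phase, raises the barrier, counted from the minimum at the reactant end of the path, by 7.3 kcal/mol. For the second, going from B3LYP-D3(BJ)/def2-SVP to ωB97M-V/def2-TZVP//B3LYP-D3(BJ)/def2-SVP, in electronic energy in the gas phase, raises the barrier, counted from the minimum at the reactant end of the path, by 2.2 kcal/mol.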